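`CCO[C:9]#[CH:5].C[BH:4]C`

An ethoxy group sits on C9, one end of the carbon-carbon triple bond, and a single hydrogen sits on C5, the terminal end; on the other partner, two methyl groups share B4 with the hydrogen H4, as drawn in `CCO[C:9]#[CH:5].C[BH:4]C>>CCO[C:9](=[CH2:5])[B:4](C)C`. The step drawn here, read from left to right, is a hydroboration of an alkyne by a free monomeric borane, boron and hydrogen adding to one side over four centres. The left side holds two molecules: ethoxyacetylene, `[CH:5]#[C:9]OCC`, and dimethylborane, `C[BH:4]C`. The right side holds one, `[CH2:5]=[C:9](OCC)[B:4](C)C`, an enol ether with a dimethylboryl group on the carbon that carries oxygen. Two bonds are new on the product side: C9-B4, which ties boron to the ethoxy-bearing carbon, and C5-H4, which gives the terminal carbon its second hydrogen and makes it a methylene end. One bond is gone: B4-H4, the link that held this hydrogen on boron. C9-C5 is drawn as a triple bond on the left and as a double bond on the right. Both reaction energies are taken between the separate, relaxed molecules of the two sides, the reactant side's energy being taken off the product side's; a single level serves throughout, B3LYP-D3(BJ)/def2-SVP in the gas phase, for geometries and harmonic frequencies too; in this class two molecules become one. The electronic reaction energy of this step, -63.5 kcal/mol, becomes -59.2 kcal/mol with zero-point energy: the correction amounts to +4.3 kcal/mol. Every vibration keeps some energy even at absolute zero, its zero-point energy; two molecules end as one, so free motion has turned into further vibrations, and the product side holds more zero-point energy. Leaving the class aside and counting all 22,029 computed steps in which two molecules become one, none larger than 28 non-hydrogen atoms, the median correction is +4.5 kcal/mol, four in five from +3.4 kcal/mol to +5.6 kcal/mol; without a class to go by, the estimate is the electronic reaction energy plus 4.5 kcal/mol, give or take 1.1 kcal/mol. That margin comes from the classes counted, most of them cycloadditions, and holds less often outside them. For the 104 steps counted in this class alone the correction has a median of +4.4 kcal/mol and spans +3.8 kcal/mol to +4.6 kcal/mol in four cases of five; this step lies inside that range. On a further step of the class the estimate of the reaction energy with zero-point energy is its electronic reaction energy plus 4.4 kcal/mol, give or take 0.6 kcal/mol, that range's farthest reach from its median; the margins told here describe the correction's spread, not the reaction energy's accuracy. Worked on this step, the rule by the count of molecules gives -59.0 kcal/mol; computed: -59.2 kcal/mol; 0.2 kcal/mol apart, inside the count's margin of 1.1 kcal/mol. By the class's median, -63.5 kcal/mol plus 4.4 kcal/mol, the estimate for this step is -59.1 kcal/mol: a gap of 0.1 kcal/mol to the computed -59.2 kcal/mol, inside the class's margin of 0.6 kcal/mol; on this step the class's rule is the closer of the two.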